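Notes for myself on this one, to reread when I have forgotten the details. Start at the reactant end: two partners, and nothing joins them yet. The step as drawn is `[CH:3]#[N+:2][NH-:8].COC(=O)C[C:5]#[CH:1]>>COC(=O)C[c:5]1[cH:3][n:2][nH:8][cH:1]1`.

As drawn, from left to right, this step is a 1,3-dipolar cycloaddition of a nitrile imine to an alkyne.

Take the left partner. C3 carries one hydrogen and has a triple bond to N2. N2 holds the formal positive charge. N8 is bonded to N2 and has one hydrogen and the formal negative charge. Now the right partner. C5 and C1 share a triple bond, and C1 is the terminal carbon with its one hydrogen. C5 carries the methylene that leads on to the methyl ester group.

Two bonds form: C3-C5 and N8-C1. The product on the right is a five-membered ring of three carbons and two nitrogens, with the ester side chain attached. Going round the ring gives C5, C3, N2, N8, C1 and then back to C5. The left partner brings three ring atoms, C3, N2 and N8, and the right partner brings two, C5 and C1. C5 keeps the side chain and N8 keeps its hydrogen. Also worth keeping in view are C3-N2 and C5-C1, both drawn triple on the left and both inside the ring on the right.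

What I want from the path is the place of the transition state and the height of the climb. For the energies, unless something else is named, barriers are counted from the complex of the two partners and given in electronic energy, in the gas phase, at B3LYP-D3(BJ)/def2-SVP. For the bonds, bond orders are Wiberg bond orders in the IAO basis.

The atoms to watch are C3 with C5 and N8 with C1. In the calculation, at 2% of the stretch of the path in which the bonds change, the electronic energy at B3LYP-D3(BJ)/def2-SVP in the gas phase is 11.2 kcal/mol above the complex of the two partners, with C3-C5 at 2.62 Å (bond order 0.07), N8-C1 at 2.60 Å (0.08).

Where does the transition state lie? The transition state is reached at 22% of the stretch of the path in which the bonds change.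

How high is that barrier? The calculation gives a 14.9 kcal/mol barrier in electronic energy above the complex of the two partners at B3LYP-D3(BJ)/def2-SVP in the gas phase. Right beside it stands a 15.4 kcal/mol barrier in electronic energy above the complex of the two partners at ωB97M-V/def2-TZVP//B3LYP-D3(BJ)/def2-SVP in the gas phase.

How far have the two forming bonds come at that point? At the transition state the two forming bonds stand, on average, at 17% of their change in bond order; under 40% counts as early and over 60% as late, so it is early; the per cent of the stretch measures something else, the place on the way.

The path runs in one stage.

Back to the pairs C3-C5 and N8-C1 on the way down the other side: at 26% of the stretch of the path in which the bonds change, the electronic energy at B3LYP-D3(BJ)/def2-SVP in the gas phase is 14.7 kcal/mol above the complex of the two partners, with C3-C5 at 2.28 Å (bond order 0.28), N8-C1 at 2.36 Å (0.26).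

The point at 26% of that stretch is not the path's end: its energy stands 115.8 kcal/mol above the minimum at the product end of the path. Then comes a reaction energy of -101.1 kcal/mol in electronic energy between the minima at the two ends of the path at B3LYP-D3(BJ)/def2-SVP in the gas phase.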